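Look at the drawing with me, and start from the groups beside the reacting atoms: `CO[C@H]1[C@@H](C)[C@H:4]2[N:3]=[N:1][C@@H:2]1[CH:9]=[N:8]2>>CO[C@H]1[C@@H](C)[CH:4]=[N:8][CH:9]=[CH:2]1.[N:1]#[N:3]`. As drawn, from left to right, this step is a retro-Diels-Alder loss of dinitrogen from the bicyclic adduct of an azine and an alkene.

What sits on C2 and C4? Each of these two bridgehead carbons carries one hydrogen. C2 is bonded to N1, to C9 and to the carbon bearing the methoxy group, while C4 is bonded to N3, to N8 and to the carbon bearing the methyl group. What links the two bridgeheads, then? You can trace three bridges of two atoms each: the double bond between N1 and N3, the double bond between C9 and N8, and the saturated pair of carbons with their methoxy and methyl groups. Any two of these bridges close a ring of six atoms.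

What is gone on the product side? C2-N1 breaks, and N3-C4 breaks. N1 and N3 leave as free dinitrogen, where N1-N3 rises to a triple bond. And the other product? It is a single ring of six atoms, five carbons and N8. Are any new partners joined? No pair of atoms that is apart in the reactant is bonded in this ring. Within it, C2-C9 rises to a double bond, C4-N8 rises to a double bond, and N8-C9 drops to a single bond.

One set of geometries, optimised at B3LYP-D3(BJ)/def2-SVP, serves both levels; a reaction energy is the difference between the separate, relaxed molecules of the two sides; the comparison is of electronic energies in the gas phase. From B3LYP/def2-SVP to B3LYP-D3(BJ)/def2-SVP this step's reaction energy goes from -36.6 kcal/mol to -31.2 kcal/mol; the shift is +5.4 kcal/mol. Within the class, over 538 counted steps, the median shift is +5.4 kcal/mol and eight of ten fall between +4.8 kcal/mol and +5.9 kcal/mol; among those counted, this step lies inside that span. For a further step of this class, add 5.4 kcal/mol to its reaction energy at B3LYP/def2-SVP to estimate the one at B3LYP-D3(BJ)/def2-SVP, give or take 0.6 kcal/mol (how far the span above reaches from its median); what the margin covers is the shift's spread among the counted steps, not the error of either level. Worked on this step, -36.6 kcal/mol plus 5.4 kcal/mol makes -31.2 kcal/mol: the value at B3LYP-D3(BJ)/def2-SVP, to the tenth.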